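Take the reaction `C/[CH:8]=[CH:4]/[CH:9]=[CH2:6].O=C1C=C(Br)C(=O)[CH:2]=[CH:7]1>>C[C@@H:8]1[CH:4]=[CH:9][CH2:6][C@@H:7]2C(=O)C=C(Br)C(=O)[C@H:2]12` and ask which bonds you have to make and break. Two bonds form, C6-C7 and C8-C2, and no bond breaks outright. The rest is a shift of double bonds: C9-C4 rises to a double bond, while C6-C9, C4-C8 and C7-C2 each drop to a single bond. The reacting atoms C6, C9, C4, C8, C2 and C7 form a ring of six atoms at the transition state, in all four members.

Who are the partners? The diene is `[CH2:6]=[CH:9]/[CH:4]=[CH:8]/C`. C9 and C4 are its inner carbons, C6 is a bare methylene end, and C8 at the other end bears a methyl group. The dienophile is `O=C1[CH:7]=[CH:2]C(=O)C(Br)=C1`. Its ring has six atoms and two carbonyl groups, and the double bond between C2 and C7 is the one that takes part. C2 and C7 each bear a hydrogen and each stand next to a carbonyl carbon. Can you tell the two ends apart? Yes: the carbonyl carbon next to C2 is joined to the carbon that bears the bromine, and the carbonyl carbon next to C7 is joined to a carbon that bears a hydrogen.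

Now read the product, `C[C@@H:8]1[CH:4]=[CH:9][CH2:6][C@@H:7]2C(=O)C=C(Br)C(=O)[C@H:2]12`. A new ring of six atoms shares the C2-C7 edge with the old ring. The double bond of the new ring lies between C9 and C4, C6 is a ring methylene, and C8 is a ring carbon joined to C2 that still holds its group. The old ring keeps its bromine and its own double bond.

What changes from member to member? Only the diene changes, and only in the group on C8. `[CH2:6]=[CH:9]/[CH:4]=[CH:8]/Br` has bromine there, `[CH2:6]=[CH:9]/[CH:4]=[CH:8]/C(F)(F)F` a trifluoromethyl group and `[CH2:6]=[CH:9]/[CH:4]=[CH:8]/F` fluorine. Where does that group sit relative to the reacting atoms? Directly on one of them, the carbon where C8-C2 forms. C6, the partner of C7, carries no group in any member. You can sort the four by the atom attached to C8: carbon in the methyl and trifluoromethyl members, a halogen in the bromo and fluoro members. The trifluoromethyl group holds three fluorines on that attached carbon.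

So the questions are plain. How high is the barrier for each member? And what else changes from member to member along with it?

Begin with the energies. Barriers are counted from the separated molecules; unless something else is named they are given in electronic energy, in the gas phase, at ωB97M-V/def2-TZVP//B3LYP-D3(BJ)/def2-SVP. How high, then? In rising order of the barrier in electronic energy above the separated molecules at ωB97M-V/def2-TZVP//B3LYP-D3(BJ)/def2-SVP in the gas phase: the methyl member, 10.5 kcal/mol; the fluoro member, 13.2 kcal/mol, and the bromo member, 13.4 kcal/mol, about the same; the trifluoromethyl member, 15.4 kcal/mol. Across the series the calculation finds a range of 4.9 kcal/mol between the lowest and the highest value of the barrier in electronic energy above the separated molecules at ωB97M-V/def2-TZVP//B3LYP-D3(BJ)/def2-SVP in the gas phase in the series.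

Next come the reaction energies, one member at a time. The calculation finds a reaction energy for the methyl member of -42.4 kcal/mol in electronic energy between the separate, relaxed molecules of the two sides at ωB97M-V/def2-TZVP//B3LYP-D3(BJ)/def2-SVP in the gas phase. Next stands a reaction energy for the bromo member of -44.5 kcal/mol in electronic energy between the separate, relaxed molecules of the two sides at ωB97M-V/def2-TZVP//B3LYP-D3(BJ)/def2-SVP in the gas phase. Then comes a reaction energy for the trifluoromethyl member of -42.4 kcal/mol in electronic energy between the separate, relaxed molecules of the two sides at ωB97M-V/def2-TZVP//B3LYP-D3(BJ)/def2-SVP in the gas phase. Beside these stands a reaction energy for the fluoro member of -45.5 kcal/mol in electronic energy between the separate, relaxed molecules of the two sides at ωB97M-V/def2-TZVP//B3LYP-D3(BJ)/def2-SVP in the gas phase. Does the reaction energy go along with the barrier here?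

Among the four members, in two of the four pairs that differ in both, the lower barrier in electronic energy above the separated molecules at ωB97M-V/def2-TZVP//B3LYP-D3(BJ)/def2-SVP in the gas phase goes with the lower reaction energy between the separate, relaxed molecules of the two sides, in the other two with the higher: the two do not go one way together; in one further pair the barrier differs though the reaction energy does not.

Back to the drawn structures: the group sits on C8, and C8-C2 is the new bond that starts from that carbon. How long is it at the saddle point? In rising order of the length of C8-C2 at the transition state: the trifluoromethyl member, 2.30 Å, and the fluoro member, 2.32 Å, about the same; the bromo member, 2.39 Å; the methyl member, 2.51 Å. Does that distance go along with the barrier?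

Among the four members, in every pair that differs in both, the lower barrier in electronic energy above the separated molecules at ωB97M-V/def2-TZVP//B3LYP-D3(BJ)/def2-SVP in the gas phase goes with the longer C8-C2 distance at the transition state; in one further pair the barrier differs though that distance does not.

A word on the yardstick for what comes next: by bond order is meant the Wiberg bond order in the IAO basis, at B3LYP-D3(BJ)/def2-SVP. Now you can ask how far each new bond has come. Which of the two has come further in the methyl member? At the transition state of the methyl member, C6-C7 is further along than C8-C2. In numbers, C6-C7 has covered 48% of the way to its product bond order at the transition state of the methyl member, and C8-C2 has covered 24% of the way to its product bond order. And with bromine on C8? At the transition state of the bromo member, C8-C2 is less advanced than C6-C7. Here C6-C7 has covered 44% of the way to its product bond order at the transition state of the bromo member, and C8-C2 has covered 28% of the way to its product bond order. Fluorine on C8 comes next: C6-C7 has covered 39% of the way to its product bond order at the transition state of the fluoro member, and C8-C2 has covered 29% of the way to its product bond order. With the trifluoromethyl group in that place, C6-C7 has covered 38% of the way to its product bond order at the transition state of the trifluoromethyl member, and C8-C2 has covered 33% of the way to its product bond order. Does the share that C6-C7 has made go along with the barrier?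

Among the four members, in every pair that differs in both, the lower barrier in electronic energy above the separated molecules at ωB97M-V/def2-TZVP//B3LYP-D3(BJ)/def2-SVP in the gas phase goes with the larger share of its change in bond order that C6-C7 has made at the transition state; in two further pairs the barrier differs though that share does not.

Another quantity looks at both new bonds at once. How evenly do they change? In rising order of the synchronicity at the transition state: the methyl member, 0.67; the bromo member, 0.78; the fluoro member, 0.85; the trifluoromethyl member, 0.93. Now take the two bonds as a pair: on average the two forming bonds stand at 36% of their change in bond order at the transition state of the methyl member, and on average the two forming bonds stand at 36% of their change in bond order at the transition state of the bromo member. For the other two, on average the two forming bonds stand at 34% of their change in bond order at the transition state of the fluoro member, and on average the two forming bonds stand at 35% of their change in bond order at the transition state of the trifluoromethyl member. Where on the path do the four stand? The transition state is early in all four members.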